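`CC[c:3]1o[cH:2][cH:5][cH:1]1.FC(F)[CH:9]=[O:4]`

What does putting a bromine in place of the ethyl group on C3 of this furan do to its reaction with the aldehyde?

Let us begin with the drawings. The ethyl member is `CC[c:3]1o[cH:2][cH:5][cH:1]1.FC(F)[CH:9]=[O:4]>>CC[C@:3]12O[C@H:2]([CH:5]=[CH:1]1)[O:4][C@H:9]2C(F)F`, and the bromo member is `Br[c:3]1o[cH:2][cH:5][cH:1]1.FC(F)[CH:9]=[O:4]>>FC(F)[C@@H:9]1[C@:3]2(Br)O[C@@H:2]([CH:5]=[CH:1]2)[O:4]1`. Two bonds form in each: C3-C9 and C2-O4. C3 and C2 are the ring carbons on either side of the ring oxygen, and C9 is the aldehyde carbon, which carries the difluoromethyl group. The group we change sits directly on C3, an atom that gains a bond, while C2 carries only hydrogen. As the new bonds form, C9-O4 drops to a single bond, C3-C1 and C5-C2 drop to single bonds, and C1-C5 rises to a double bond.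

Now, what could one foresee from these structures alone? The forecaster reasoned that the difluoromethyl group would pull density out of the carbonyl. It reasoned that anything raising the density on the furan should ease the reaction. The forecaster pictured the ethyl group as a mild donor placing extra density on C3. The forecaster expected bromine to drain density from the furan on balance. The forecaster concluded that the ethyl member would have the lower barrier, and it guessed a size for the gap.

Before we look at energies, energies are given in electronic energy at ωB97M-V/def2-TZVP//B3LYP-D3(BJ)/def2-SVP in the gas phase and a barrier is counted from the separated molecules, unless something else is named. Taking the direction of the effect: the blind forecast that the ethyl member would have the lower barrier holds: the barrier in electronic energy above the separated molecules at ωB97M-V/def2-TZVP//B3LYP-D3(BJ)/def2-SVP in the gas phase for the bromo member, 20.6 kcal/mol, is higher than that for the ethyl member, 18.6 kcal/mol. The blind forecast of 2.0 kcal/mol for the gap by which the ethyl member would lie below the other, both barriers taken in electronic energy above the separated molecules at ωB97M-V/def2-TZVP//B3LYP-D3(BJ)/def2-SVP in the gas phase, came out exactly right, which counts as a hit. In the calculation, the barrier in electronic energy above the separated molecules at ωB97M-V/def2-TZVP//B3LYP-D3(BJ)/def2-SVP in the gas phase of the bromo member lies 2.0 kcal/mol above that of the ethyl member.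

Let us turn to the transition states. In both members the reacting atoms form a ring of six atoms there, in the exo arrangement. The group stands on C3. The bond to ask about is therefore C3-C9, and then C2-O4. For this question, the bond orders are of Wiberg's kind, in the IAO basis, at B3LYP-D3(BJ)/def2-SVP. Looking at those two bonds in each member, the two members are about the same in the C3-C9 distance, the C2-O4 distance, the share of its change in bond order that C3-C9 has made and the share of its change in bond order that C2-O4 has made, all at the transition state. As for the position along the path, the transition state is central in both members.

Where does the step end? Comparing products with reactants, the reaction energy in electronic energy between the separate, relaxed molecules of the two sides at ωB97M-V/def2-TZVP//B3LYP-D3(BJ)/def2-SVP in the gas phase for the ethyl member, -5.5 kcal/mol, and that for the bromo member, -4.8 kcal/mol, are about the same. Finally, one more pair of barriers: the barrier in electronic energy above the separated molecules at B3LYP-D3(BJ)/def2-SVP in the gas phase for the ethyl member, 16.1 kcal/mol, is lower than that for the bromo member, 18.3 kcal/mol.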